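A: Begin with the groups. The reactant `CC1=C(c2ccco2)C(=O)C(=O)O1` is a ring of five atoms. With labels it reads `C[C:2]1=[C:3](c2ccco2)[C:9](=[O:7])[C:10](=[O:1])[O:8]1`. C2 carries a methyl group and is bonded to the ring oxygen O8. C3 carries a furan ring and is joined to C2 by the double bond of the ring. C9 is a ketone carbon bearing O7 and is bonded to C3. C10 is a carbonyl carbon bearing O1, and it sits between C9 and O8.

B: And what comes out at the other end?

A: Two molecules: the open chain `C[C:2](=[O:8])[C:3](=[C:9]=[O:7])c1ccco1` and carbon monoxide, `[C-:10]#[O+:1]`. C10 leaves with O1, and C10-O1 rises to a triple bond. O8-C10 breaks and C10-C9 breaks.

B: So two bonds on one carbon must break. What happens to the atoms that stay in the chain?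

A: O8-C2 rises to a double bond, which gives an acetyl group with the methyl group still on C2. C3-C2 drops to a single bond. C9-C3 rises to a double bond, which gives a ketene unit running from C3 through C9 to O7, with the furan ring still on C3.

B: Then the open points are these. Where on the path does the transition state lie? How high is the barrier? Do O8-C10 and C10-C9 change together, or one after the other?

A: We need the conventions for that. What follows is electronic energy at B3LYP-D3(BJ)/def2-SVP in the gas phase wherever nothing else is named, with each barrier counted from the minimum at the reactant end of the path. Also, bond orders are Wiberg bond orders in the IAO basis.

B: Then locate the saddle point.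

A: The transition state lies at 51% of the stretch of the path in which the bonds change, and judged by how far the bond changes have come, the transition state is late.

B: How many stages are there between the two ends?

A: The path has a single stage.

B: Look at the two ring bonds on C10 around that place. Where do the atoms stand?

A: 50% into the stretch of the path in which the bonds change, the electronic energy at B3LYP-D3(BJ)/def2-SVP in the gas phase stands at 34.1 kcal/mol above the minimum at the reactant end of the path; O8-C10 is 2.09 Å long (bond order 0.23), C10-C9 is 2.10 Å long (0.34).

B: What is the height of the climb?

A: The calculation gives a 34.1 kcal/mol barrier in electronic energy above the minimum at the reactant end of the path at B3LYP-D3(BJ)/def2-SVP in the gas phase. Beside it stands a 31.6 kcal/mol barrier in electronic energy above the minimum at the reactant end of the path at ωB97M-V/def2-TZVP//B3LYP-D3(BJ)/def2-SVP in the gas phase.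

B: Now go to the end of the stretch. What remains of the contact between C10 and the chain?

A: 100% into the stretch of the path in which the bonds change, the electronic energy at B3LYP-D3(BJ)/def2-SVP in the gas phase stands at 29.7 kcal/mol above the minimum at the reactant end of the path; O8-C10 is 2.51 Å long (bond order 0.07), C10-C9 is 2.72 Å long (0.04).

B: That leaves the remaining question. Where along the path does each of the two bonds reach its midpoint of change?

A: O8-C10 is half changed at 26% of the stretch of the path in which the bonds change, and C10-C9 is half changed at 43% of that stretch.

B: What is the sequence, then?

A: Along the path C10-C9 lags behind O8-C10.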